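`CC(C)Cc1cn[c:5]([O:4]/[CH:1]=[N:7]/C)nc1`

Question: what does exchanging an isobutyl group for a 4-pyridyl group on the pyrimidine ring do to the barrier of this rearrangement, and what can be said of the transition state in each case?

In both reactants the reacting carbon C5 is the ring carbon between the two ring nitrogens, and it carries O4. O4 is bonded to C1, a carbon that bears one hydrogen and is doubly bonded to N7, and N7 carries a methyl group. The isobutyl member runs as `CC(C)Cc1cn[c:5]([O:4]/[CH:1]=[N:7]/C)nc1>>CC(C)Cc1cn[c:5]([N:7](C)[CH:1]=[O:4])nc1`, and the 4-pyridyl member runs as `C/[N:7]=[CH:1]/[O:4][c:5]1ncc(-c2ccncc2)cn1>>C[N:7]([CH:1]=[O:4])[c:5]1ncc(-c2ccncc2)cn1`. Two bonds are redrawn in this step: C5-N7 forms and C5-O4 breaks. In the same step O4-C1 rises to a double bond and C1-N7 drops to a single bond. The varied group stands on the ring carbon para to C5. That carbon is bonded to none of the reacting atoms, and everything else in the two molecules is the same.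

From the structures one would expect a transition state close to an addition at C5, with negative charge building on the pyrimidine ring. The forecaster reasoned that the substituent's effect on that charge would decide the barrier. The forecaster argued that the 4-pyridyl ring could spread the charge onto its own atoms and its nitrogen. It reasoned that the isobutyl chain would offer no such outlet. The forecaster expected the 4-pyridyl member to have the lower barrier. It reasoned that the remote pyridyl nitrogen would temper the effect, and it guessed a definite size for the gap.

Unless something else is named, an energy here is an electronic energy at ωB97M-V/def2-TZVP on geometries from B3LYP-D3(BJ)/def2-SVP in the gas phase and a barrier is counted from the reactant at its lowest located minimum. The blind forecast that the 4-pyridyl member would have the lower barrier holds: the barrier in electronic energy above the reactant at its lowest located minimum at ωB97M-V/def2-TZVP//B3LYP-D3(BJ)/def2-SVP in the gas phase for the 4-pyridyl member, 33.8 kcal/mol, is lower than that for the isobutyl member, 36.8 kcal/mol. On the size of the gap, the blind forecast of 2.5 kcal/mol for the gap by which the 4-pyridyl member would lie below the other, both barriers taken in electronic energy above the reactant at its lowest located minimum at ωB97M-V/def2-TZVP//B3LYP-D3(BJ)/def2-SVP in the gas phase, came out 0.5 kcal/mol too small, which counts as a hit. From one member to the other, the barrier in electronic energy above the reactant at its lowest located minimum at ωB97M-V/def2-TZVP//B3LYP-D3(BJ)/def2-SVP in the gas phase of the 4-pyridyl member lies 3.0 kcal/mol below that of the isobutyl member.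

The transition states come next. The bond orders are of Wiberg's kind, in the IAO basis and the charges are IAO charges, at B3LYP-D3(BJ)/def2-SVP. How far have C5-N7 and C5-O4 come in each member, and what charge sits on C5, O4 and N7? Set side by side, the two members are about the same in the mean share of their change in bond order that the two forming and breaking bonds have made, the charge on C5, the charge on O4, the charge on N7 and the synchronicity, all at the transition state. The transition state is central in both members. At the end of the step, the reaction energy in electronic energy between the reactant and the product, each at its lowest located minimum at ωB97M-V/def2-TZVP//B3LYP-D3(BJ)/def2-SVP in the gas phase for the isobutyl member, -23.6 kcal/mol, and that for the 4-pyridyl member, -24.2 kcal/mol, are about the same. A second pair of barriers comes from the method used for the geometries: the barrier in electronic energy above the reactant at its lowest located minimum at B3LYP-D3(BJ)/def2-SVP in the gas phase for the 4-pyridyl member, 32.8 kcal/mol, is lower than that for the isobutyl member, 35.3 kcal/mol.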